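Two bonds have to be made and one broken in `N#CC[C:2]#[CH:5].C[BH:1]C>>C[B:1](C)[C:2](CC#N)=[CH2:5]`: C2-B1 and C5-H1 form, and B1-H1 breaks. As drawn, from left to right, this step is a hydroboration of an alkyne by a free monomeric borane, boron and hydrogen adding to one side over four centres.

Start with the two molecules on the left. `[CH:5]#[C:2]CC#N` is a short chain with a carbon-carbon triple bond at one end, a cyano group at the other, and a single methylene carbon between them. The triple bond is C2-C5. C5 is the end carbon, and it carries one hydrogen of its own. C2 is the inner carbon, and it carries the methylene carbon, which in turn carries the cyano group. The cyano group stands one carbon away from C2 and two carbons away from C5. As drawn, the cyano group and the methylene carbon come through the reaction unchanged.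

`C[BH:1]C` is dimethylborane: a boron atom, B1, with two methyl groups and one hydrogen, H1. That makes three bonds at boron, and the drawing shows nothing else on it. The two methyl groups stay on B1 from one side of the arrow to the other.

Now read across the arrow. B1 goes onto C2, the carbon with the side chain. H1 leaves B1 and goes onto C5, the end carbon. Four atoms carry all of the drawn change: B1, H1, C2 and C5. The product is `[CH2:5]=[C:2](CC#N)[B:1](C)C`, and every atom of both starting molecules ends up in it, with no by-product to account for. C2-C5 is drawn triple on the left and double on the right. In the product, C5 is a methylene end carrying two hydrogens, its original one and the former H1. C2 carries the boron, the methylene carbon with its cyano group, and the double bond to C5. B1 again has three bonds, now to its two methyl groups and to C2.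

Energies are electronic, at B3LYP-D3(BJ)/def2-SVP in the gas phase, counted from the complex of the two partners; how far a bond has come means the share made of its change in Wiberg bond order between the path's two ends. The barrier comes to 5.3 kcal/mol, the reaction energy to -52.3 kcal/mol. The saddle point has C2-B1 at 1.84 Å (bond order 0.47), C5-H1 at 1.94 Å (bond order 0.09) and B1-H1 at 1.24 Å (bond order 0.80). The 92 steps of its class, computed alike, have a median of 28% for how far the three forming and breaking bonds have come at the saddle point, and eight of ten lie between 21% and 34%; here it is 24% on the mean: this step lies inside that span. These steps split at their median reaction energy, -48.9 kcal/mol: the more downhill half has its saddle points at a median of 26%, the other half at 29%: 3 points apart, the more downhill half the less far along, but step by step the tie is weak (a correlation of +0.27 between reaction energy and progress; under +0.50): in this class the two halves do not part clearly; this step is of the more downhill half. Three classes computed alike, in the order of their median reaction energies, each with that median and with the median of how far the bonds have come at its saddle points: this step's class, 92 steps: -48.9 kcal/mol, 28%; an uncatalysed four-centre hydrosilylation of an imine, 48 steps: -28.6 kcal/mol, 46%; a retro-Diels-Alder loss of an alkyne from a 7-oxanorbornadiene to a furan, 224 steps: +11.2 kcal/mol, 60%. In this step's class the bonds have come within 7 points of the class's median in eight of ten or more of the steps: so much to allow for on a next step of the class.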